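Seeing `Clc1cccc([N:7]=[N+:8]=[N-:5])c1.C[C:4]#[CH:9]>>C[c:4]1[n:7](-c2cccc(Cl)c2)[n:8][n:5][cH:9]1`, the forecaster thought at once of a three-atom dipole meeting a two-atom partner in a single closure. Let us take the drawing slowly, from left to right.

The step drawn here, read from left to right, is a 1,3-dipolar cycloaddition of an azide to an alkyne.

Partner A is `[N-:5]=[N+:8]=[N:7]c1cccc(Cl)c1`, which bears N5, N7 and N8, and partner B is `[CH:9]#[C:4]C`, which bears C4 and C9. We read the atoms off the board. N7 carries the meta-chlorophenyl ring, N8 stands in the middle of the chain, and N5 is its terminal nitrogen. C4 carries the methyl group and C9 carries the hydrogen. Two bonds form, N7-C4 and N5-C9. The product ring has five members, with the chlorophenyl group and the methyl group on neighbouring atoms.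

Now we retrace the forecast, beginning with the barrier. The forecaster judged that neither partner was strongly activated. It reasoned that the ring would withdraw only mildly and that the methyl group would lift the orbitals of partner B a little. It argued that partner B carried no conjugating acceptor, so the frontier gap should stay large. The forecaster reasoned that bringing two molecules together would add an entropy cost to the free energy. It thought that the aryl ring on N7 would stand next to the methyl group on C4 in the forming ring, which should push this path up a bit.

The lengths came from a separate line of thought. The forecaster reasoned that N5 would be the more reactive end of the azide and would attack the open terminal carbon C9. N5-C9 was expected to be the shorter bond at the saddle point. N7-C4 should be the longer one since it joins the two substituted atoms. The forecaster pictured both distances well beyond final bond lengths, with marked bending in both partners. The forecaster concluded that the transition state should be central.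

We turn to the calculation and walk along its path. The path has a single stage. The optimised saddle point has an N7-C4 distance of 2.29 Å at the transition state. The forecast of 2.30 Å for N7-C4 is 0.01 Å longer than the calculated value and counts as a hit. Across the ring of reacting atoms we find an N5-C9 distance of 2.07 Å. The forecast of 2.12 Å for N5-C9 is 0.05 Å longer than the calculated value and counts as a hit. For scale, we write beside them an N7-C4 distance of 1.37 Å at the product end of the path and an N5-C9 distance of 1.36 Å.

Distances are one view of the saddle point, and bonding is another. The bond orders are of Wiberg's kind, in the IAO basis and the charges are IAO charges, at B3LYP-D3(BJ)/def2-SVP. The two new contacts appear as N7-C4 with a bond order of 0.23 at the transition state and N5-C9 with a bond order of 0.35. Along the azide chain we read N7-N8 with a bond order of 1.41 and N8-N5 with a bond order of 2.10. Between the two carbons stands C4-C9 with a bond order of 2.51. N7-C4 has covered 19% of the way to its product bond order, and N5-C9 has covered 26% of the way to its product bond order. The two forming bonds have made 23% of their change in bond order on average. On where the saddle point sits along the path, the blind forecast that the transition state would be central does not hold: the saddle point is early.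

That leaves the energies, and we take them one at a time. The setting, unless another is named: free energy (low modes after Grimme, 1 M), ωB97M-V/def2-TZVP//B3LYP-D3(BJ)/def2-SVP, the gas phase, with a barrier measured from the separated molecules. Let us begin by splitting the electronic climb into the bending of each partner and their contact. The 19.9 kcal/mol of electronic energy to distort partner A, the 8.2 kcal/mol of electronic energy to distort partner B and the electronic interaction energy of -13.8 kcal/mol between them add up to the barrier of 14.3 kcal/mol in electronic energy above the separated molecules at B3LYP-D3(BJ)/def2-SVP in the gas phase. Turning to the frontier orbitals, the gap from the HOMO of partner B to the LUMO of partner A at B3LYP-D3(BJ)/def2-SVP, 6.0 eV, is smaller than the gap from the HOMO of partner A to the LUMO of partner B at B3LYP-D3(BJ)/def2-SVP, 7.9 eV. Across the whole step, the calculation has a -54.1 kcal/mol reaction energy between the separate, relaxed molecules of the two sides, in free energy (low modes after Grimme, 1 M) at ωB97M-V/def2-TZVP//B3LYP-D3(BJ)/def2-SVP in the gas phase.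

Last on the board is the free-energy climb itself, level by level. The barrier in free energy (low modes after Grimme, 1 M) above the separated molecules in the gas phase, always with the saddle point and the minima on both sides as optimised at B3LYP-D3(BJ)/def2-SVP, comes to 25.0 kcal/mol at B3LYP-D3(BJ)/def2-SVP, 25.1 kcal/mol at PBE0-D3(BJ)/def2-SVP, 30.4 kcal/mol at ωB97X-D/6-311+G(d,p), 29.3 kcal/mol at ωB97X-D/def2-SVP and 31.0 kcal/mol at ωB97M-V/def2-TZVP. The blind forecast of 32.0 kcal/mol for the barrier in free energy (low modes after Grimme, 1 M) above the separated molecules at ωB97M-V/def2-TZVP//B3LYP-D3(BJ)/def2-SVP in the gas phase lies 1.0 kcal/mol over the calculated value and counts as a hit.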